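Which groups sit on or next to the reacting atoms of `COC[C:5]#[N+:1][S-:2].FC(F)(F)[C:3]#[CH:8]>>COC[c:5]1[n:1][s:2][cH:8][c:3]1C(F)(F)F`? In the nitrile sulfide `COC[C:5]#[N+:1][S-:2]`, C5 carries a methoxymethyl group, with a methylene carbon between C5 and the ether oxygen. C5 is joined by a triple bond to N1, which holds a formal positive charge. N1 is bonded to S2, a terminal sulfur with a formal negative charge. In the alkyne `[CH:8]#[C:3]C(F)(F)F`, a triple bond joins C3 to C8. C3 carries a trifluoromethyl group and C8 carries one hydrogen.

As drawn, from left to right, this step is a 1,3-dipolar cycloaddition of a nitrile sulfide to an alkyne.

Which atom of one molecule meets which atom of the other? The open ends of the chain C5, N1, S2 are C5 and S2, and the alkyne offers C3 and C8. As drawn, C5 meets C3, the carbon with the trifluoromethyl group, and S2 meets C8, the carbon with the hydrogen.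

Which bonds change? Two bonds form, C5-C3 and S2-C8, and each joins one molecule to the other. No bond breaks. C5-N1 and C3-C8, each drawn triple in its reactant, are drawn as ring bonds in the product.

What is new in the product `COC[c:5]1[n:1][s:2][cH:8][c:3]1C(F)(F)F`? It holds a five-membered ring of C5, N1, S2, C8 and C3. C5 bears the methoxymethyl group, its neighbour C3 bears the trifluoromethyl group, and C8 bears the hydrogen. N1 and S2 carry no substituent and no formal charge.

Electronic energies in the gas phase, barriers from the complex of the two partners; both levels on geometries from B3LYP-D3(BJ)/def2-SVP. The two molecules first bind to a complex that lies 8.0 kcal/mol below them at B3LYP-D3(BJ)/def2-SVP; from the separated molecules the saddle point stands at 0.4 kcal/mol: the barriers here count from the complex, where the climb starts. One caution: in a basis of this size each partner borrows the other's basis functions once the two are close, which lowers the complex and the transition state by a few kcal/mol against the separated molecules (basis-set superposition).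

At B3LYP-D3(BJ)/def2-SVP this step's barrier is 8.4 kcal/mol, at B3LYP-D3(BJ)/def2-TZVP 9.3 kcal/mol: a move by +0.9 kcal/mol. Of its class 363 steps are computed alike: for them that move has a median of +0.5 kcal/mol, and eight of ten lie between -0.4 kcal/mol and +1.0 kcal/mol: this step lies inside that span. A small median move, +0.5 kcal/mol: what counts on a next step of this class computed alike is the allowance, 0.9 kcal/mol around the barrier at B3LYP-D3(BJ)/def2-SVP with the median added: it held in eight of ten or more of these steps. For this step the sum is 8.9 kcal/mol and the barrier at B3LYP-D3(BJ)/def2-TZVP 9.3 kcal/mol: 0.4 kcal/mol apart, within the allowance; with nothing added the two barriers lie 0.9 kcal/mol apart; this step is one of the 363 steps counted.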